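`CO[C:3]1=[C:1](OC)[C@H:8]2CC[C@@H:9]1[C:6]2=[O:2]`

Bonds C8-C6 and C9-C6 have to break in `CO[C:3]1=[C:1](OC)[C@H:8]2CC[C@@H:9]1[C:6]2=[O:2]>>CO[C:3]1=[CH:9]CC[CH:8]=[C:1]1OC.[C-:6]#[O+:2]`. As drawn, from left to right, this step is a cheletropic loss of carbon monoxide from a cyclic ketone to a diene. The reactant is a bicyclic ketone with seven ring carbons. C8 and C9 are its two bridgeheads, each bearing one hydrogen and each a stereocentre as drawn. Three bridges link them: the carbonyl carbon C6 alone, a pair of methylene carbons, and the pair C1 and C3, joined by a double bond, with C1 bonded to C8 and C3 bonded to C9. C1 and C3 each carry a methoxy group. The neighbours of C6 are C8, C9 and O2, and C6 bears no hydrogen. Two molecules stand on the product side. One is a cyclohexadiene, a six-membered ring with no stereocentre. The other is carbon monoxide, made up of C6 and O2 and drawn with a formal negative charge on C6 and a formal positive charge on O2. No bond appears between atoms that are unbonded in the reactant. C8-C1 rises to a double bond, C3-C9 rises to a double bond, and C1-C3 drops to a single bond. C6-O2, a double bond in the ketone, is a triple bond in carbon monoxide. Electronic energies in the gas phase are used throughout; only the level of the energy changes: the geometries are those of B3LYP-D3(BJ)/def2-SVP; each reaction energy is taken between the separate, relaxed molecules of the two sides. This step's reaction energy reads 6.8 kcal/mol at B3LYP-D3(BJ)/def2-SVP and 2.7 kcal/mol at ωB97M-V/def2-TZVP; that is a shift of -4.1 kcal/mol. Within the class, over 454 counted steps, the median shift is -4.6 kcal/mol, with eight of ten between -6.5 kcal/mol and -3.4 kcal/mol; among those counted, this step lies inside that span. As to a further step of the class, take 4.6 kcal/mol off its reaction energy at B3LYP-D3(BJ)/def2-SVP to estimate the one at ωB97M-V/def2-TZVP, usually to within 1.9 kcal/mol (how far the span above reaches from its median); such a margin covers the move from one level to the other and says nothing of the error left at the second. Applied to this step, the rule turns 6.8 kcal/mol into 2.2 kcal/mol (less 4.6 kcal/mol), where ωB97M-V/def2-TZVP gives 2.7 kcal/mol; 0.5 kcal/mol apart, inside the margin.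

How often such an estimate holds was counted on some computed cases of the class; for further cases it may hold less often.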